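Student: The same two molecules give two mirror-related cyclohexenes by path 1 and path 2; how do I tell the routes apart?

Which quantities at the two transition states set path 1 and path 2 apart, and how high is each barrier from the common starting point? Let us begin with the structures and go forward from there.

The starting materials are the diene `F[C:7]([CH:8]=[CH2:5])=[CH2:2]` and the alkene `N#C/[CH:1]=[CH:4]/C#N`. In the diene, C7 carries the fluorine atom and is joined to the methylene end C2 on one side and to C8 on the other; C8 is joined to the second methylene end, C5. In the alkene, C1 and C4 each carry one cyano group, and the two cyano groups are drawn on opposite sides of the double bond.

Now read off what has to change. C5-C1 forms and C2-C4 forms, and with these two new bonds a ring closes. Within the diene, C5-C8 drops to a single bond and C7-C2 drops to a single bond, while C8-C7 rises to a double bond. In the alkene, C1-C4 drops to a single bond. The reacting atoms form a ring of six atoms at the transition state, on both paths.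

Here is the apparent fork. Both paths change this one list of bonds, and they are one and the same reaction: any gap between their numbers comes only from the shapes of the structures computed, not from the hand in which the product is drawn. Path 2 is drawn leading to `N#C[C@H:1]1[CH2:5][CH:8]=[C:7](F)[CH2:2][C@@H:4]1C#N`, path 1 to `N#C[C@@H:1]1[CH2:5][CH:8]=[C:7](F)[CH2:2][C@H:4]1C#N`. Between the two drawn products, the stereodescriptors at C1 and C4 are exchanged. These products are mirror images, and the hand drawn is arbitrary, since the reaction gives both enantiomers. The diene is unsymmetrical: the fluorine atom stands next to C2 and away from C5. That leaves several open questions. How evenly do the six bond changes proceed on each path? Where along the path does each saddle point lie? How do the two barriers compare?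

Before any word on bond progress, a convention: bond orders are Wiberg bond orders in the IAO basis and charges are IAO charges, at B3LYP-D3(BJ)/def2-SVP. On the position of the saddle points, the transition state is early in both paths. For the two new bonds on path 1, at the transition state of path 1, C2-C4 and C5-C1 are about equally far along. On a whole group of descriptors the calculation speaks in one clause: the two paths are about the same in the mean share of their change in bond order that the two forming bonds have made, the charge on C5, the charge on C2, the charge on C1 and the charge on C4, all at the transition state.

What does differ, then? The measure that takes all six changing bonds at once is the synchronicity, and the synchronicity at the transition state of path 2, 0.90, is smaller than that at the transition state of path 1, 0.98.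

Now the energies, and again a convention comes ahead of them: the level is ωB97M-V/def2-TZVP//B3LYP-D3(BJ)/def2-SVP in the gas phase and the energies are given in electronic energy, unless something else is named; a barrier is counted from the separated molecules. As for the two climbs, the barrier in electronic energy above the separated molecules at ωB97M-V/def2-TZVP//B3LYP-D3(BJ)/def2-SVP in the gas phase on path 2, 18.0 kcal/mol, and that on path 1, 18.1 kcal/mol, are about the same. Looking beyond the saddle points to the products, the reaction energy in electronic energy between the separate, relaxed molecules of the two sides at ωB97M-V/def2-TZVP//B3LYP-D3(BJ)/def2-SVP in the gas phase on path 2, -48.3 kcal/mol, and that on path 1, -48.3 kcal/mol, are about the same.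

You may also ask what the level of the geometries itself says about the two climbs. There, the barrier in electronic energy above the separated molecules at B3LYP-D3(BJ)/def2-SVP in the gas phase on path 2, 12.4 kcal/mol, and that on path 1, 12.6 kcal/mol, are about the same.

That brings us back to your question about telling the routes apart by energy. For the gap between them, the barrier in electronic energy above the separated molecules at ωB97M-V/def2-TZVP//B3LYP-D3(BJ)/def2-SVP in the gas phase of path 1 and that of path 2 lie 0.1 kcal/mol apart, which counts as about the same. As for the verdict, path 2 and path 1 lie too close to rank, and since they are the same reaction, there is no winning product to name.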